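The groups around the reacting atoms can be read from the labelled reaction `Cc1ccoc1C(=O)N(C[CH:8]=[CH2:3])c1cnc(N2C(=O)c3cccc(Cl)c3C2=O)n[c:6]1>>Cc1ccoc1C(=O)N1C[CH:8][CH2:3][c:6]2nc(N3C(=O)c4cccc(Cl)c4C3=O)ncc21`. In the reactant, C6 carries the unpaired electron and sits in a ring with two nitrogen atoms, between one ring nitrogen and the ring carbon that bears the amide nitrogen. That amide nitrogen also carries a methylfuran carbonyl group and the allyl group, whose methylene is bonded to C8. C8 is double-bonded to the terminal carbon C3. The ring carbon between the two ring nitrogens bears a chlorinated phthalimide group. C3-C6 forms and C3-C8 falls to a single bond, and the product has its unpaired electron on C8. What happens here is a closure of a six-membered ring by an aryl radical on an allyl group.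

The forecaster reasoned that a sigma aryl radical would be very reactive. It argued that the electron-poor ring would make C6 electrophilic. Trading a pi bond for a carbon-carbon sigma bond should be strongly exothermic, so the transition state should be early. The forecaster expected the main penalty to be geometric. The short tether would have to bring the far end of the vinyl group over to C6, and the amide nitrogen and its acyl group would restrict the allyl arm. The forecaster judged that this cost should come on top of the barrier of an open-chain addition. The forecaster expected the forming bond to be long in an early transition state. It reasoned that the tether would pull it slightly shorter than in an unconstrained addition.

Energies and geometries were computed with a neural network potential, OrbMol v2. Gas-phase electronic energy is meant, counted from the minimum on the reactant side.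

For the alkene bond, the computation yields a C3-C8 separation of 1.32 Å at the path's reactant end and C3-C8 at 1.35 Å in the transition state. The forming bond appears as C3-C6 at 2.28 Å in the transition structure. The guess of 2.30 Å for C3-C6 proved 0.02 Å too long. The ring closure faces a 6.8 kcal/mol barrier. The blind forecast of 7.5 kcal/mol for the barrier turned out 0.7 kcal/mol too high. The closed ring carries C3-C6 of length 1.50 Å at the path's product end, beside C3-C8 measuring 1.49 Å at the end of the path. The step comes out with a reaction energy of -36.3 kcal/mol, between the two end minima. The path was followed from a single initial conformer. The potential approximates ωB97M-V with def2-TZVPD.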